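`CC(C)/[CH:5]=[N+:1](/C)[CH2-:7].CS[C:6]#[CH:4]`

The ring to keep in view has five atoms, N1, C5, C4, C6 and C7, and the methylthio member draws it out in full: `CC(C)/[CH:5]=[N+:1](/C)[CH2-:7].CS[C:6]#[CH:4]>>CS[C:6]1=[CH:4][C@@H:5](C(C)C)[N:1](C)[CH2:7]1`. Note to self: read the two partners apart. One partner, `[CH2-:7]/[N+:1](C)=[CH:5]\C(C)C`, is an open chain of three atoms, C5, N1 and C7. C5 carries a hydrogen and a branched three-carbon side chain and is drawn double to N1. N1 carries a methyl group and a formal plus. C7 is a methylene end with a formal minus. The other partner, `[CH:4]#[C:6]SC`, is a terminal alkyne: C4 carries a hydrogen, C6 carries the group that varies, and a triple bond joins the two.

Two bonds form, C5-C4 and C7-C6, and between them they close the ring. Nothing leaves either partner, and every atom of both ends up in `CS[C:6]1=[CH:4][C@@H:5](C(C)C)[N:1](C)[CH2:7]1`. In that product C5-N1 drops to a single bond. C4-C6 is drawn triple in the alkyne and double in the product, and that is the one double bond left in the new ring. The formal charges are gone as well: N1 is now a neutral amine nitrogen with three single bonds, to C5, to C7 and to its methyl group. C5 has become a saturated ring carbon, with its hydrogen and side chain still on it.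

The series has four members, and they differ in one place, the group on C6. The partner with N1 is the same throughout, and the atom labels are the same in all four. Besides the methylthio alkyne above, the bromo member uses `[CH:4]#[C:6]Br`, the chloro member uses `[CH:4]#[C:6]Cl` and the methoxy member uses `[CH:4]#[C:6]OC`. Where does the variation sit? Directly on a reacting atom: the group is bonded to C6, the carbon that takes up the new bond from C7. C4, at the other end of the triple bond, carries its hydrogen in every member. In the product the group stays on C6, on the ring double bond, with C4 and C7 as the ring neighbours of C6.

As drawn, the members fall into two pairs. In methylthio and methoxy, the atom bonded to C6, sulfur or oxygen, carries a methyl group of its own. In bromo and chloro, a single halogen atom stands on C6 and the substituent ends there. All four share the same five-atom ring at the transition state, and all four share the same two forming bonds.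

Open questions for later me. How high is the barrier in each member? What else changes from member to member along with it?

A note for all the energies: unless something else is named, barriers are counted from the separated molecules and given in electronic energy, in the gas phase, at ωB97M-V/def2-TZVP//B3LYP-D3(BJ)/def2-SVP.

Now the four barriers. In rising order of the barrier in electronic energy above the separated molecules at ωB97M-V/def2-TZVP//B3LYP-D3(BJ)/def2-SVP in the gas phase: the methylthio member, -3.5 kcal/mol; the bromo member, -1.3 kcal/mol, and the chloro member, -0.6 kcal/mol, and the methoxy member, -0.5 kcal/mol, about the same. Worth keeping beside that list: the calculation finds a range of 3.0 kcal/mol between the lowest and the highest value of the barrier in electronic energy above the separated molecules at ωB97M-V/def2-TZVP//B3LYP-D3(BJ)/def2-SVP in the gas phase in the series.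

One quantity at a time, then. Does the reaction energy change from member to member along with the barrier? The end point this time is the product with its new ring. In rising order of the reaction energy in electronic energy between the separate, relaxed molecules of the two sides at ωB97M-V/def2-TZVP//B3LYP-D3(BJ)/def2-SVP in the gas phase: the methoxy member, -98.3 kcal/mol; the chloro member, -95.4 kcal/mol, and the bromo member, -94.9 kcal/mol, about the same; the methylthio member, -88.0 kcal/mol.

Next, the transition state itself, the five-atom ring on its way to closing. Where do the two new bonds stand there, and is the picture the same in all four? One convention to fix here: charges are IAO charges and bond orders are Wiberg bond orders in the IAO basis, at B3LYP-D3(BJ)/def2-SVP. On the position along the path, the transition state is early in all four members.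

Take C5-C4 on its own, the bond between the carbon with the side chain and the terminal alkyne carbon. In rising order of the length of C5-C4 at the transition state: the methylthio member, 2.50 Å; the chloro member, 2.70 Å, and the bromo member, 2.72 Å, about the same; the methoxy member, 2.77 Å. Then C7-C6, the bond that reaches the carbon with the varied group. In rising order of the length of C7-C6 at the transition state: the methoxy member, 2.45 Å; the chloro member, 2.55 Å; the bromo member, 2.60 Å, and the methylthio member, 2.62 Å, about the same.

How do the two distances stand within a single member? Start with the sulfur member. C7-C6 at the transition state of the methylthio member, 2.62 Å, is longer than C5-C4, 2.50 Å. Now the oxygen member, the other one with a methyl group on the atom next to C6. C7-C6 at the transition state of the methoxy member, 2.45 Å, is shorter than C5-C4, 2.77 Å. For that same member, at the transition state of the methoxy member, C7-C6 and C5-C4 are about equally far along. Then the halogen pair, chloro to begin with. C7-C6 at the transition state of the chloro member, 2.55 Å, is shorter than C5-C4, 2.70 Å, and C7-C6 and C5-C4 are about equally far along at the transition state of the chloro member. The bromo member gets the same two questions. C7-C6 at the transition state of the bromo member, 2.60 Å, is shorter than C5-C4, 2.72 Å, and C7-C6 and C5-C4 are about equally far along at the transition state of the bromo member.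

One quantity remains, the charge on the two alkyne carbons, taken at the same point of the path. C6 comes up here, the atom that holds the varied group. In rising order of the charge on C6 at the transition state: the methylthio member, -0.24 e; the bromo member, -0.20 e; the chloro member, -0.13 e; the methoxy member, 0.12 e. Its neighbour C4 holds a hydrogen in every member. The pair with a methyl group on the substituent shows a charge of -0.38 e on C4 at the transition state of the methoxy member and a charge of -0.29 e on C4 at the transition state of the methylthio member. The halogen pair shows a charge of -0.28 e on C4 at the transition state of the chloro member and a charge of -0.26 e on C4 at the transition state of the bromo member.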